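Student: When somebody quotes "the barrier" for this cycloaddition, which number do they mean?

Tutor: Start with the drawn structures. The whole step is `C=CC[N+:7](=[CH2:9])[O-:8].CO/[CH:1]=[CH:2]/C>>C=CC[N:7]1[CH2:9][C@H:2](C)[C@@H:1](OC)[O:8]1`. In `C=CC[N+:7](=[CH2:9])[O-:8]` the methylene carbon C9 is doubly bonded to N7, which carries a formal positive charge, an allyl group and the negatively charged O8. In `CO/[CH:1]=[CH:2]/C` the alkene carbon C1 bears a methoxy group and C2 bears a methyl group. C9-C2 forms and O8-C1 forms, while C9-N7 drops to a single bond and C2-C1 drops to a single bond. The product contains a five-membered ring, and C1 ends up bonded to two oxygen atoms.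

The forecaster reasoned that the methoxy group pushes electron density onto C2, so that the pairing with the nitrone carbon should be a polar one. It reasoned that this should make the climb easier than for an unactivated alkene. It expected the trade of two pi bonds for two sigma bonds to release much energy, and it judged the lost conjugation of the enol ether to be the smaller term.

Now a convention is needed: energies are given in electronic energy at ωB97M-V/def2-TZVP//B3LYP-D3(BJ)/def2-SVP in the gas phase, unless something else is named, and a barrier is counted from the separated molecules. For this exo saddle point the calculation finds a barrier in electronic energy above the separated molecules at ωB97M-V/def2-TZVP//B3LYP-D3(BJ)/def2-SVP in the gas phase that comes to 11.7 kcal/mol. Endo and exo go by the alkene's methyl group here, and not by its ether group. On the height, the blind forecast of 15.5 kcal/mol for the barrier in electronic energy above the separated molecules at ωB97M-V/def2-TZVP//B3LYP-D3(BJ)/def2-SVP in the gas phase came out 3.8 kcal/mol too high. The blind forecast of -28.0 kcal/mol for the reaction energy in electronic energy between the separate, relaxed molecules of the two sides at ωB97M-V/def2-TZVP//B3LYP-D3(BJ)/def2-SVP in the gas phase came out 12.9 kcal/mol too high.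

Next, the kind of energy. For the zero-point term, going from electronic energy to electronic energy with zero-point energy at B3LYP-D3(BJ)/def2-SVP in the gas phase raises the barrier, counted from the separated molecules, by 1.2 kcal/mol. For the thermal step, going from electronic energy to enthalpy at B3LYP-D3(BJ)/def2-SVP in the gas phase moves the barrier, counted from the separated molecules, by 0.7 kcal/mol, which counts as about the same. The free energy of activation is the difference in free energy between the saddle point and the starting molecules, the quantity that enters a rate expression. In the harmonic treatment one obtains a barrier in free energy (harmonic, 1 atm) above the separated molecules at ωB97M-V/def2-TZVP//B3LYP-D3(BJ)/def2-SVP in the gas phase that comes to 25.8 kcal/mol. Treating the low modes differently yields a barrier in free energy (low modes after Grimme, 1 atm) above the separated molecules at ωB97M-V/def2-TZVP//B3LYP-D3(BJ)/def2-SVP in the gas phase that comes to 26.3 kcal/mol. Changing the standard state leaves a barrier in free energy (low modes after Grimme, 1 M) above the separated molecules at ωB97M-V/def2-TZVP//B3LYP-D3(BJ)/def2-SVP in the gas phase that comes to 24.4 kcal/mol.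

Finally, the level of theory: on the geometries optimised at B3LYP-D3(BJ)/def2-SVP, the saddle point's and those of the minima on both sides, the barrier in electronic energy above the separated molecules in the gas phase comes to 5.9 kcal/mol at B3LYP-D3(BJ)/def2-SVP, 8.0 kcal/mol at M06-2X/6-31G(d), 5.0 kcal/mol at PBE0-D3(BJ)/def2-SVP, 9.7 kcal/mol at PBE0-D3(BJ)/def2-TZVP and 11.7 kcal/mol at ωB97M-V/def2-TZVP. Against the geometry's own level, in electronic energy in the gas phase, the change from B3LYP-D3(BJ)/def2-SVP to M06-2X/6-31G(d)//B3LYP-D3(BJ)/def2-SVP raises the barrier, counted from the separated molecules, by 2.1 kcal/mol. With another functional, in electronic energy in the gas phase, the change from B3LYP-D3(BJ)/def2-SVP to PBE0-D3(BJ)/def2-SVP//B3LYP-D3(BJ)/def2-SVP moves the barrier, counted from the separated molecules, by 0.8 kcal/mol, which counts as about the same. For that functional's other basis set, in electronic energy in the gas phase, the change from B3LYP-D3(BJ)/def2-SVP to PBE0-D3(BJ)/def2-TZVP//B3LYP-D3(BJ)/def2-SVP raises the barrier, counted from the separated molecules, by 3.8 kcal/mol.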